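Take the reaction as drawn, `Cl[C:8]#[N+:4][O-:7].COC(=O)[C:9](Br)=[CH2:6]>>COC(=O)[C@:9]1(Br)[O:7][N:4]=[C:8](Cl)[CH2:6]1`, and begin with what sits on or next to the reacting atoms. What does `[O-:7][N+:4]#[C:8]Cl` carry? It is a nitrile oxide with chlorine on its carbon: C8 holds the chlorine and is triple-bonded to N4, and N4 is single-bonded to O7. You see a formal positive charge on N4 and a formal negative charge on O7, two neighbours in the chain. And `[CH2:6]=[C:9](Br)C(=O)OC`? Its carbon-carbon double bond runs between C6 and C9. C6 is a bare methylene end with two hydrogens. C9 bears the bromine and the methyl ester group, so every substituent of this alkene stands on that one carbon.

Which atom goes to which? Read the product, `COC(=O)[C@@:9]1(Br)[CH2:6][C:8](Cl)=[N:4][O:7]1`. C8 is now bonded to C6, the methylene end, and O7 is bonded to C9, the carbon with the bromine and the ester group. Two bonds form, then: C8-C6 and O7-C9. Walk round the ring of the product: O7, N4, C8, C6, C9 and back to O7. That makes a ring of five atoms, with both ends of the chain of the nitrile oxide tied into it. Does anything leave? Nothing does: the chlorine stays on C8, the bromine and the ester group stay on C9, and all the atoms of both reactants end up in the one product. C9 now holds four different groups, namely O7, C6, the bromine and the ester carbon, and the product is drawn with one configuration there. How high is the barrier on the way to that ring?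

Energies are electronic, at B3LYP-D3(BJ)/def2-SVP; the barrier is counted from the complex of the two partners; each number in a solvent rests on single points at the gas-phase geometries and is set against the gas phase; 0.5 kcal/mol or less counts as about the same. The calculation finds a barrier of 8.7 kcal/mol in the gas phase. At this saddle point the five reacting atoms form a ring, and the ester carbonyl group lies s-cis to the reacting C6-C9 double bond. The conductor-like model lowers the barrier by 0.6 kcal/mol in acetonitrile and lowers it by 0.3 kcal/mol in toluene: the second counts as about the same as in the gas phase. SMD lowers the barrier by 1.2 kcal/mol in acetonitrile and lowers it by 0.7 kcal/mol in toluene. For acetonitrile SMD leaves the barrier 0.6 kcal/mol below the conductor-like model's, the larger of the two gaps between the models. By charge is meant the IAO charge. The labelled atoms are C8, N4 and O7 of the nitrile oxide and C6 and C9 of the alkene: at them C8-C6 and O7-C9 form, C8-N4 drops to a double bond, and C6-C9 drops to a single bond. Signs aside, the labelled atoms bear 0.18 e less charge at the transition state than at the reactant end of the path. Of every 100 steps computed alike whose labelled atoms bear over 0.10 e less charge, signs aside, at the transition state, acetonitrile in the conductor-like model lowers the barrier in 31, leaves it about the same in 36 and raises it in 33: this step is one of the 31 with the lower barrier; in SMD acetonitrile lowers this step's barrier.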